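In the step `[CH2:8]=[S+:6][O-:3].C[C:7](C)=[CH:1]c1ccncc1>>C[C:7]1(C)[CH2:8][S:6][O:3][C@H:1]1c1ccncc1`, which bonds are made and broken, what ring results, and how high is the barrier?

Two bonds have to be made, C8-C7 and O3-C1, and none has to be broken outright: C8-S6 drops to a single bond, and C7-C1 drops to a single bond. S6-O3 is drawn as a single bond on both sides of the arrow.

Take the partners one at a time. One partner is a chain of three atoms, C8, S6 and O3, with a methylene end at C8, a formal positive charge on S6 and a formal negative charge on O3. Its two ends, C8 and O3, take up the new bonds, and S6 stays between them. The other partner is an alkene: C7 carries two methyl groups, and C1 carries one hydrogen and a pyridine ring, joined through the ring carbon opposite the nitrogen.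

The drawing fixes the orientation: the methylene carbon C8 goes to the dimethyl carbon C7, and the oxygen O3 goes to C1, the carbon bearing the pyridine ring. Counting round the product from C1 gives C1, C7, C8, S6, O3 and back to C1, a five-membered ring of three carbons, one sulfur and one oxygen, with sulfur and oxygen adjacent. Both formal charges are gone in the drawn product, where S6 has two single bonds, to C8 and O3. C7 is now a quaternary carbon with its two methyl groups, and C1 is the stereocentre, bearing hydrogen, O3, C7 and the pyridine ring. The pyridine ring itself is the same on both sides of the arrow.

Both new bonds arise in the same step, through one saddle point. At that saddle point the reacting atoms form a ring of five atoms, and its shape is endo. What remains is the height of the barrier of this step.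

No structure was relaxed in a solvent: each number there rests on single points at the gas-phase geometries and is set against the gas phase; energies are electronic, at B3LYP-D3(BJ)/def2-SVP, the barrier counted from the complex of the two partners; 0.5 kcal/mol or less counts as about the same.

The calculation gives a barrier of 19.4 kcal/mol in the gas phase.

Acetonitrile lowers the barrier by 1.3 kcal/mol in the conductor-like model and lowers it by 2.0 kcal/mol in SMD.

Toluene lowers the barrier by 0.7 kcal/mol in the conductor-like model and lowers it by 1.0 kcal/mol in SMD.

Acetonitrile leaves the barrier 0.6 kcal/mol below where toluene leaves it, both in the conductor-like model.

The charges are IAO charges.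

The labelled atoms are C1 and C7 of the alkene and C8, S6 and O3 of the three-atom chain, and at them C8-C7 and O3-C1 form, and C8-S6 and C7-C1 drop to single bonds.

At the transition state the labelled atoms bear 0.53 e less charge, signs aside, than at the reactant end of the path.

Of every 100 steps computed alike whose labelled atoms bear over 0.10 e less charge, signs aside, at the transition state, acetonitrile in the conductor-like model lowers the barrier in 30, leaves it about the same in 35 and raises it in 35: this step is one of the 30 with the lower barrier; in SMD acetonitrile lowers this step's barrier. With the geometries unchanged, a better level, ωB97M-V/def2-TZVP, gives this step a gas-phase barrier of 28.6 kcal/mol.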